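In the step `COc1ccc(-c2cc(C)[c:9]([N:6]=[N+:3]=[N-:7])[n:8]c2)cc1>>COc1ccc(-c2cc(C)[c:9]3[n:8](c2)[n:7][n:3][n:6]3)cc1`, the ring carbon C9 carries a chain of three nitrogens, N6, N3 and N7, attached through N6, and the ring nitrogen N8 stands directly beside C9. The other ring neighbour of C9 carries a methyl group, and the ring carbon opposite C9 carries a para-methoxyphenyl group. Neither of these two groups stands on a reacting atom. In the reactant as drawn, the chain holds a formal positive charge on N3 and a formal negative charge on N7; the product as drawn has neither charge. Reactant and product are isomers, and the drawing shows one new bond: N8-N7 forms. A five-membered ring of C9, N8, N7, N3 and N6 closes, with four nitrogens in it, and it shares C9 and N8 with the six-membered ring.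

As drawn, from left to right, this step is an azide-tetrazole ring closure.

The saddle point of this step and the minima on both sides were optimised at B3LYP-D3(BJ)/def2-SVP, and each further level enters as a single point on those structures. Three questions are open for this one saddle point. How high does it stand at the level of its geometry? What does each further level give? And how far does each value lie from the first?

The level is B3LYP-D3(BJ)/def2-SVP in the gas phase, the energies are given in electronic energy and a barrier is counted from the reactant at its lowest located minimum, unless something else is named. The ring closure costs a 19.8 kcal/mol barrier at B3LYP-D3(BJ)/def2-SVP in the gas phase, in electronic energy, above the reactant at its lowest located minimum. The first single point assigns the step a 20.4 kcal/mol barrier at B3LYP/def2-SVP//B3LYP-D3(BJ)/def2-SVP in the gas phase, in electronic energy, above the reactant at its lowest located minimum. A second returns a 21.3 kcal/mol barrier at ωB97X-D/def2-SVP//B3LYP-D3(BJ)/def2-SVP in the gas phase, in electronic energy, above the reactant at its lowest located minimum. The third comes to a 21.3 kcal/mol barrier at ωB97X-D/def2-TZVP//B3LYP-D3(BJ)/def2-SVP in the gas phase, in electronic energy, above the reactant at its lowest located minimum.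

What of the two ends of the step, reactant and product? The optimised structures have a reaction energy of 0.2 kcal/mol at B3LYP-D3(BJ)/def2-SVP in the gas phase, in electronic energy, between the reactant and the product, each at its lowest located minimum. The first single point brings a reaction energy of 0.8 kcal/mol at B3LYP/def2-SVP//B3LYP-D3(BJ)/def2-SVP in the gas phase, in electronic energy, between the reactant and the product, each at its lowest located minimum. The second brings a reaction energy of -4.2 kcal/mol at ωB97X-D/def2-SVP//B3LYP-D3(BJ)/def2-SVP in the gas phase, in electronic energy, between the reactant and the product, each at its lowest located minimum. The third brings a reaction energy of -4.6 kcal/mol at ωB97X-D/def2-TZVP//B3LYP-D3(BJ)/def2-SVP in the gas phase, in electronic energy, between the reactant and the product, each at its lowest located minimum.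

The barriers can now be set beside the value at the level of the geometry, in the same order. To begin, from B3LYP-D3(BJ)/def2-SVP to B3LYP/def2-SVP//B3LYP-D3(BJ)/def2-SVP the barrier, counted from the reactant at its lowest located minimum, moves by 0.6 kcal/mol: the two values count as about the same; both barriers are in electronic energy in the gas phase. Next, from B3LYP-D3(BJ)/def2-SVP to ωB97X-D/def2-SVP//B3LYP-D3(BJ)/def2-SVP the barrier, counted from the reactant at its lowest located minimum, rises by 1.5 kcal/mol; both barriers are in electronic energy in the gas phase. For the third single point, from B3LYP-D3(BJ)/def2-SVP to ωB97X-D/def2-TZVP//B3LYP-D3(BJ)/def2-SVP the barrier, counted from the reactant at its lowest located minimum, rises by 1.5 kcal/mol; both barriers are in electronic energy in the gas phase.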